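How do I read this step from its structures: what sits on which atom, and which bonds change?

Read the groups off the drawing first: `C[C@H:9]1[CH:3]=[C:5](c2ccco2)[CH2:2][N:4]=[N:8]1>>C/[CH:9]=[CH:3]/[C:5](c1ccco1)=[CH2:2].[N:4]#[N:8]`. As drawn, from left to right, this step is a retro-Diels-Alder loss of dinitrogen from a 3,6-dihydropyridazine to a diene.

On the left stands one six-membered ring, with its atoms in the order C9, C3, C5, C2, N4, N8 and back to C9. N4 and N8 are joined by a double bond, and neither carries a hydrogen. C9 is a stereocentre: it bears a methyl group and one hydrogen, and its ring neighbours are N8 and C3. C3 bears one hydrogen and is double-bonded to C5. C5 bears a furan ring, attached through the furan carbon next to the oxygen, and has no hydrogen. C2 is a methylene group between C5 and N4. The furan ring stands on C5, with C3 and C2 as its neighbours there, and none of its own bonds is among those that change.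

Now the changes. C9-N8 breaks, and C2-N4 breaks as well. These are the two ring bonds from carbon to nitrogen, and with them the ring opens. N4-N8 rises to a triple bond, in the free dinitrogen `N#N`. C9-C3 rises to a double bond, C5-C2 rises to a double bond, and C3-C5 drops to a single bond. No hydrogen changes its atom. The new molecule is the open diene `[CH2:2]=[C:5](/[CH:3]=[CH:9]/C)c1ccco1`. C9 keeps its methyl group and its hydrogen but is no longer a stereocentre, and its double bond to C3 is drawn trans, with the methyl group on C9 opposite C5 on C3. C5 keeps the furan ring, and C2 keeps both its hydrogens as a terminal methylene group.

Counted from the reactant at its lowest located minimum; in this class one molecule passes through the saddle point; all at B3LYP-D3(BJ)/def2-SVP in the gas phase, the geometries and harmonic frequencies too. The energy that vibrations keep at absolute zero, the zero-point energy, differs between starting point and saddle point: that difference is added. This reaction's barrier: 9.9 kcal/mol in electronic energy, 8.0 kcal/mol with zero-point energy; the correction is -1.9 kcal/mol. 337 reactions counted for the class: a median correction of -1.8 kcal/mol, four in five between -2.0 kcal/mol and -1.6 kcal/mol. Among these reactions a correction of -1.8 kcal/mol brought the electronic barrier to the one with zero-point energy, within a margin of 0.2 kcal/mol, in at least four cases in five. Here: 8.1 kcal/mol with the median correction, 8.0 kcal/mol by the calculation: 0.1 kcal/mol apart, inside the margin.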